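Two bonds have to be made and none has to be broken outright in the reaction `COC(=O)c1cccc([C:3]#[N+:5][S-:7])c1.C[CH:9]=[CH2:2]>>COC(=O)c1cccc([C:3]2=[N:5][S:7][C@H:9](C)[CH2:2]2)c1`: C3-C2 and S7-C9 form, while C3-N5 and C2-C9 remain in place with a drawn bond order that is reduced. As drawn, from left to right, this step is a 1,3-dipolar cycloaddition of a nitrile sulfide to an alkene. The aryl reactant, `COC(=O)c1cccc([C:3]#[N+:5][S-:7])c1`, is a benzene ring with two substituents in a meta relationship: a methyl ester group and the linear-drawn unit of C3, N5 and S7. C3 is bonded to the ring carbon and carries no hydrogen. C3-N5 is drawn as a triple bond, N5 carries a formal positive charge, and the terminal atom S7 carries a formal negative charge. The other reactant, `[CH2:2]=[CH:9]C`, is propene. Its double bond C2-C9 joins the terminal methylene carbon C2 to C9, which bears one hydrogen and the methyl group. The new bonds link C3 to the methylene end C2 and S7 to the methyl-bearing C9. The product, `COC(=O)c1cccc([C:3]2=[N:5][S:7][C@H:9](C)[CH2:2]2)c1`, contains a five-membered ring made up of C3, N5, S7, C9 and C2. In this ring, C2-C9 drops to a single bond and C3-N5 is drawn as a double bond, with no formal charge on N5 or S7. C9 is drawn as a stereocentre, bearing hydrogen, the methyl group, S7 and C2. Every barrier is taken from the separated molecules; all barriers rest on electronic energies from B3LYP-D3(BJ)/def2-SVP; the structures are the gas-phase ones throughout, and a solvent model is laid on them in single-point calculations. For this step a barrier of 4.8 kcal/mol in the gas phase stands beside one of 5.9 kcal/mol in a conductor-like polarizable continuum model of toluene; that makes a shift of +1.1 kcal/mol. In the class as counted, 570 steps, the barrier shifts by a median of +1.4 kcal/mol, in eight of ten steps by +0.9 kcal/mol to +2.3 kcal/mol; this step belongs to those counted and lies within that span. With a further step of the class in view, its barrier in the gas phase plus 1.4 kcal/mol stands for the one in the conductor-like model of toluene, plus or minus 0.9 kcal/mol (so far does the span reach from its median); the margin is on the shift alone, not on how true the continuum model is; at 0.9 kcal/mol the margin is over half of the median's 1.4 kcal/mol: the rule says which way the barrier shifts rather than how far. Worked through for this step, 4.8 kcal/mol plus 1.4 kcal/mol equals 6.2 kcal/mol, beside 5.9 kcal/mol computed in the conductor-like model of toluene; the two lie 0.3 kcal/mol apart, inside the margin; with nothing added the gap would be 1.1 kcal/mol.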